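Which bonds have to be made and which have to be given up in this step, `FC(F)(F)[C:8]([CH:2]=[CH2:7])=[CH2:4].C/[CH:3]=[CH:9]/C=O>>C[C@@H:3]1[CH2:4][C:8](C(F)(F)F)=[CH:2][CH2:7][C@H:9]1C=O`? Read the labels with me. C7-C9 forms and C4-C3 forms, so you have two new bonds. What pays for them? C7-C2 drops to a single bond, C8-C4 drops to a single bond and C9-C3 drops to a single bond, while C2-C8 rises to a double bond. Look at the substituents as well: C8 carries the trifluoromethyl group, C9 the formyl group and C3 a methyl group.

As drawn, from left to right, this step is a Diels-Alder reaction.

Where do we stand on the path? The saddle point is the exo one, and there the reacting atoms form a ring of six atoms. It was optimised at B3LYP-D3(BJ)/def2-SVP, and so were the minima on both sides. Every other level in this case is a single point on those geometries.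

That leaves you with three open questions. How high is the barrier at the geometry's own level? What do the other levels give for this saddle point? And how far does each of them stand from the first?

Before any number, the convention: energies are given in electronic energy at B3LYP-D3(BJ)/def2-SVP in the gas phase and a barrier is counted from the separated molecules, unless something else is named.

Begin at the geometry's own level, where the calculation gives a barrier of 10.0 kcal/mol in electronic energy above the separated molecules at B3LYP-D3(BJ)/def2-SVP in the gas phase. Now take the single points one at a time, starting with the level that shares its basis set. There you find a barrier of 8.1 kcal/mol in electronic energy above the separated molecules at PBE0-D3(BJ)/def2-SVP//B3LYP-D3(BJ)/def2-SVP in the gas phase. Next comes a barrier of 14.7 kcal/mol in electronic energy above the separated molecules at M06-2X/6-311+G(d,p)//B3LYP-D3(BJ)/def2-SVP in the gas phase. The remaining single point brings a barrier of 16.5 kcal/mol in electronic energy above the separated molecules at ωB97X-D/6-311+G(d,p)//B3LYP-D3(BJ)/def2-SVP in the gas phase.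

What about the two ends of the path? Start again at the geometry's own level, with a reaction energy that comes to -44.1 kcal/mol in electronic energy between the separate, relaxed molecules of the two sides at B3LYP-D3(BJ)/def2-SVP in the gas phase. In the same order of levels, you then read a reaction energy that comes to -54.4 kcal/mol in electronic energy between the separate, relaxed molecules of the two sides at PBE0-D3(BJ)/def2-SVP//B3LYP-D3(BJ)/def2-SVP in the gas phase. After that stands a reaction energy that comes to -45.5 kcal/mol in electronic energy between the separate, relaxed molecules of the two sides at M06-2X/6-311+G(d,p)//B3LYP-D3(BJ)/def2-SVP in the gas phase. The list closes with a reaction energy that comes to -47.0 kcal/mol in electronic energy between the separate, relaxed molecules of the two sides at ωB97X-D/6-311+G(d,p)//B3LYP-D3(BJ)/def2-SVP in the gas phase.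

Now back to the saddle point, and to the third question. Which way does each single point lie from the first barrier, and by how much? Keep the same order. With B3LYP-D3(BJ)/def2-SVP as the reference, PBE0-D3(BJ)/def2-SVP//B3LYP-D3(BJ)/def2-SVP gives a barrier, counted from the separated molecules, that is 1.9 kcal/mol lower, in electronic energy in the gas phase. Then, with B3LYP-D3(BJ)/def2-SVP as the reference, M06-2X/6-311+G(d,p)//B3LYP-D3(BJ)/def2-SVP gives a barrier, counted from the separated molecules, that is 4.7 kcal/mol higher, in electronic energy in the gas phase. And for the remaining level, with B3LYP-D3(BJ)/def2-SVP as the reference, ωB97X-D/6-311+G(d,p)//B3LYP-D3(BJ)/def2-SVP gives a barrier, counted from the separated molecules, that is 6.5 kcal/mol higher, in electronic energy in the gas phase.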